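Let us stay with one position, the nitrogen of a four-membered ring, and with the five groups we try on it: 4-(trifluoromethyl)phenyl, ethoxycarbonyl, propanoyl, pentafluorophenyl and 4-cyanophenyl. Everything else in these molecules stays the same from member to member. We write out the first member whole, with labels on the reacting atoms: `FC(F)(F)c1ccc(N2C[C:7](=[O+:3][O-:8])C2)cc1>>FC(F)(F)c1ccc(N2C[C:7]3(C2)[O:8][O:3]3)cc1`.

Let us read the left side. C7 is the ring carbon opposite the nitrogen, with a methylene group on each side of it. C7 carries a double bond to O3, and O3 is bonded to O8. As drawn, O3 has a formal plus charge and O8 a formal minus charge. Now the right side, the product `FC(F)(F)c1ccc(N2C[C:7]3(C2)[O:8][O:3]3)cc1`. It has no formal charges, and the same carbon now carries both oxygens, which stay joined to each other. The product holds a three-membered ring of one carbon and two oxygens, and that carbon is shared with the four-membered ring. One molecule goes in and one comes out, with no other species involved. C7-O8 forms, and C7-O3 drops to a single bond. All five members do this with the same three labelled atoms, C7, O3 and O8.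

What differs, then, and where does it sit? The varied group hangs on the nitrogen, and one methylene carbon lies between that nitrogen and C7 on each way round the ring. None of the five groups is bonded directly to C7, O3 or O8.

Drawn side by side, the members fall into two sets. In `[O-][O+]=C1CN(c2ccc(C(F)(F)F)cc2)C1`, `[O-][O+]=C1CN(c2c(F)c(F)c(F)c(F)c2F)C1` and `N#Cc1ccc(N2CC(=[O+][O-])C2)cc1`, the nitrogen is bonded to a carbon of a benzene ring. The 4-(trifluoromethyl)phenyl and 4-cyanophenyl members carry one group on the ring carbon opposite that point of attachment, while the pentafluorophenyl member has a fluorine on each of the five remaining ring carbons. In `CCOC(=O)N1CC(=[O+][O-])C1` and `CCC(=O)N1CC(=[O+][O-])C1`, the nitrogen is bonded to a carbonyl carbon instead. That carbonyl carbon bears an ethoxy oxygen in the ethoxycarbonyl member and an ethyl group in the propanoyl member.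

Three things are open. How high is the climb from the open form to the ring in each member? Does the split into two sets show up in that climb? And which other quantity changes from member to member along with it?

We need one convention on the board for the energies: unless something else is named, an energy here is an electronic energy at ωB97M-V/def2-TZVP on geometries from B3LYP-D3(BJ)/def2-SVP in the gas phase and a barrier is counted from the reactant at its lowest located minimum.

Let us begin by setting a member of the benzene set beside a member of the carbonyl set: the barrier in electronic energy above the reactant at its lowest located minimum at ωB97M-V/def2-TZVP//B3LYP-D3(BJ)/def2-SVP in the gas phase for the 4-(trifluoromethyl)phenyl member, 16.0 kcal/mol, and that for the ethoxycarbonyl member, 16.2 kcal/mol, are about the same. The next pairing crosses the two sets again: the barrier in electronic energy above the reactant at its lowest located minimum at ωB97M-V/def2-TZVP//B3LYP-D3(BJ)/def2-SVP in the gas phase for the pentafluorophenyl member, 15.7 kcal/mol, is lower than that for the propanoyl member, 17.2 kcal/mol. That leaves one member, and for it the calculation arrives at a barrier for the 4-cyanophenyl member of 16.0 kcal/mol in electronic energy above the reactant at its lowest located minimum at ωB97M-V/def2-TZVP//B3LYP-D3(BJ)/def2-SVP in the gas phase. Those five values cover a range of 1.5 kcal/mol between the lowest and the highest value of the barrier in electronic energy above the reactant at its lowest located minimum at ωB97M-V/def2-TZVP//B3LYP-D3(BJ)/def2-SVP in the gas phase in the series.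

Every member closes the same ring from the same three atoms. What separates reactant and product in energy, member by member? In rising order of the reaction energy in electronic energy between the reactant and the product, each at its lowest located minimum at ωB97M-V/def2-TZVP//B3LYP-D3(BJ)/def2-SVP in the gas phase: the 4-cyanophenyl member, -29.2 kcal/mol, and the pentafluorophenyl member, -29.1 kcal/mol, and the 4-(trifluoromethyl)phenyl member, -29.0 kcal/mol, and the ethoxycarbonyl member, -28.5 kcal/mol, and the propanoyl member, -28.4 kcal/mol, about the same.

Next we look inside the path, and for that we need a second convention: bond orders are Wiberg bond orders in the IAO basis and charges are IAO charges, at B3LYP-D3(BJ)/def2-SVP. Where along the path does the saddle point stand? In the calculation, the transition state is early in all five members.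

The bond that forms joins C7 and O8. Does the charge on either atom change from member to member at that point? Let us take the carbon end, starting with the benzene set, where the optimised structures carry 0.43 e on C7 at the transition state of the 4-(trifluoromethyl)phenyl member, 0.43 e on C7 at the transition state of the 4-cyanophenyl member and 0.43 e on C7 at the transition state of the pentafluorophenyl member. The carbonyl set has 0.42 e on C7 at the transition state of the ethoxycarbonyl member and 0.43 e on C7 at the transition state of the propanoyl member. At the oxygen end, the benzene set carries -0.41 e on O8 at the transition state of the 4-(trifluoromethyl)phenyl member, -0.41 e on O8 at the transition state of the 4-cyanophenyl member and -0.41 e on O8 at the transition state of the pentafluorophenyl member. The carbonyl set, finally, has -0.41 e on O8 at the transition state of the ethoxycarbonyl member and -0.41 e on O8 at the transition state of the propanoyl member.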